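`CC(C)(C)O[C:6]1=[C:4](C(F)(F)F)[O:2][C:10](=[O:8])[C:1]1=[O:9]`

O2-C10 and C10-C1 are the two bonds to break, and no pair of atoms unbonded on the left ends up newly bonded on the right, in `CC(C)(C)O[C:6]1=[C:4](C(F)(F)F)[O:2][C:10](=[O:8])[C:1]1=[O:9]>>CC(C)(C)O[C:6]([C:4](C(F)(F)F)=[O:2])=[C:1]=[O:9].[C-:10]#[O+:8]`. The step drawn here, read from left to right, is a loss of carbon monoxide from a furan-2,3-dione to an alpha-oxoketene.

The reactant `CC(C)(C)O[C:6]1=[C:4](C(F)(F)F)[O:2][C:10](=[O:8])[C:1]1=[O:9]` is a five-membered ring of C6, C4, O2, C10 and C1. Going round it: C6 and C4 share the ring's carbon-carbon double bond, C4 is singly bonded to the ring oxygen O2, O2 to the carbonyl carbon C10, C10 to a second carbonyl carbon C1, and C1 back to C6. Two carbonyl groups therefore stand next to each other in the ring, O8 on C10 and O9 on C1. The ring has two substituents. C6 carries a tert-butoxy group through its oxygen, and C4 carries a trifluoromethyl group. C10 carries no substituent: its neighbours are O2, O8 and C1, and nothing else.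

Both bonds to break end at C10. C10 and O8 are lost as one unit, and the ring is open between O2 and C1. C10-O8 is a double bond on the left and a triple bond on the right, in carbon monoxide `[C-:10]#[O+:8]`, drawn with a formal minus charge on C10 and a formal plus charge on O8.

The open chain `CC(C)(C)O[C:6](=[C:1]=[O:9])[C:4](=[O:2])C(F)(F)F` runs O2, C4, C6, C1, O9. O2-C4 rises to a double bond, and C4 is now a ketone carbon bearing the trifluoromethyl group. C6-C4 drops to a single bond. C1-C6 rises to a double bond, and C1 now has double bonds on both sides, to C6 and to O9, with the tert-butoxy group on C6.

Both barriers count from the reactant at its lowest located minimum, at B3LYP-D3(BJ)/def2-SVP in the gas phase, with geometries and harmonic frequencies of that level; in this class one molecule passes through the saddle point. Added here is the change in zero-point energy, the energy that a molecule's vibrations keep even at absolute zero. A correction of -2.8 kcal/mol leads from 29.9 kcal/mol in electronic energy to 27.1 kcal/mol with zero-point energy. Over 313 counted reactions of the class: a median of -2.8 kcal/mol, -3.0 kcal/mol to -2.5 kcal/mol for four in five. Among these reactions a correction of -2.8 kcal/mol brought the electronic barrier to the one with zero-point energy, within a margin of 0.3 kcal/mol, in at least four cases in five. Here: 27.1 kcal/mol with the median correction, 27.1 kcal/mol by the calculation: 0.0 kcal/mol apart, inside the margin.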